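How high is the barrier of this step, and which of its many numbers do I quote?

Let us start with what is drawn: `FC(F)(F)[C:3](=[O:4])[CH2:2][SiH3:6]>>FC(F)(F)[C:3]([O:4][SiH3:6])=[CH2:2]`. On the left, C2 is a methylene carbon that bears the silyl group, and it is joined to the carbonyl carbon C3. C3 also carries the trifluoromethyl group, and its double bond goes to O4. On the right, the silyl group sits on O4, and the trifluoromethyl group is still on C3.

As drawn, from left to right, this step is a 1,3-shift of a silyl group from carbon to oxygen.

Read from the drawing, Si6-C2 breaks and Si6-O4 forms, C3-O4 drops to a single bond, and C2-C3 rises to a double bond.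

Before any calculation, what could one say? The forecaster pictured silicon bridging C2 and O4 at the saddle point. The forecaster reasoned that this arrangement would be geometrically demanding. It thought that silicon would cope with the extra contact and ease the cost. The forecaster judged that the effects of the trifluoromethyl group on the barrier would roughly cancel. For the overall balance, the forecaster reasoned that the new silicon-oxygen bond would outweigh the silicon-carbon bond, and that trading the carbon-oxygen double bond for a carbon-carbon one would take back only part of that. It also expected the trifluoromethyl group to destabilize the ketone form and push the balance toward the product.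

Now we need a convention for the numbers: unless the sentence names something else, read every energy as electronic energy at ωB97M-V/def2-TZVP on geometries from B3LYP-D3(BJ)/def2-SVP in the gas phase and every barrier as measured from the reactant at its lowest located minimum. On that footing, the calculation arrives at a 31.9 kcal/mol barrier at ωB97M-V/def2-TZVP//B3LYP-D3(BJ)/def2-SVP in the gas phase, in electronic energy, above the reactant at its lowest located minimum. The blind forecast of 32.0 kcal/mol for the barrier in electronic energy above the reactant at its lowest located minimum at ωB97M-V/def2-TZVP//B3LYP-D3(BJ)/def2-SVP in the gas phase turned out 0.1 kcal/mol too high, which counts as a hit.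

Next, keep the saddle point and change the kind of energy, starting from that bare electronic value. The zero-point correction gives a 31.1 kcal/mol barrier at ωB97M-V/def2-TZVP//B3LYP-D3(BJ)/def2-SVP in the gas phase, in electronic energy with zero-point energy, above the reactant at its lowest located minimum. Enthalpy gives a 30.7 kcal/mol barrier at ωB97M-V/def2-TZVP//B3LYP-D3(BJ)/def2-SVP in the gas phase, in enthalpy, above the reactant at its lowest located minimum. At B3LYP-D3(BJ)/def2-SVP in the gas phase, enthalpy in place of electronic energy lowers the barrier, counted from the reactant at its lowest located minimum, by 1.2 kcal/mol. The harmonic treatment of free energy brings a 31.7 kcal/mol barrier at ωB97M-V/def2-TZVP//B3LYP-D3(BJ)/def2-SVP in the gas phase, in free energy (harmonic, 1 atm), above the reactant at its lowest located minimum. Treating the low modes after Grimme brings a 31.6 kcal/mol barrier at ωB97M-V/def2-TZVP//B3LYP-D3(BJ)/def2-SVP in the gas phase, in free energy (low modes after Grimme, 1 atm), above the reactant at its lowest located minimum.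

A standard state fixes the reference pressure or concentration of each dissolved species at which a free energy is quoted. On the molar standard state, the harmonic treatment yields a 31.7 kcal/mol barrier at ωB97M-V/def2-TZVP//B3LYP-D3(BJ)/def2-SVP in the gas phase, in free energy (harmonic, 1 M), above the reactant at its lowest located minimum. The low-mode treatment on that state yields a 31.6 kcal/mol barrier at ωB97M-V/def2-TZVP//B3LYP-D3(BJ)/def2-SVP in the gas phase, in free energy (low modes after Grimme, 1 M), above the reactant at its lowest located minimum.

Now keep the structures and change the method. Level after level on the same structures (the saddle point and the minima on both sides, from B3LYP-D3(BJ)/def2-SVP), the barrier in electronic energy above the reactant at its lowest located minimum in the gas phase reads 35.8 kcal/mol at B3LYP-D3(BJ)/def2-SVP, 35.4 kcal/mol at B3LYP-D3(BJ)/6-31G(d), 32.5 kcal/mol at M06-2X/def2-TZVP, 37.0 kcal/mol at ωB97X-D/def2-SVP and 31.9 kcal/mol at ωB97M-V/def2-TZVP. In electronic energy in the gas phase, the change from B3LYP-D3(BJ)/def2-SVP to B3LYP-D3(BJ)/6-31G(d)//B3LYP-D3(BJ)/def2-SVP moves the barrier, counted from the reactant at its lowest located minimum, by 0.4 kcal/mol: the two values count as about the same. Next, in electronic energy in the gas phase, the change from B3LYP-D3(BJ)/def2-SVP to M06-2X/def2-TZVP//B3LYP-D3(BJ)/def2-SVP lowers the barrier, counted from the reactant at its lowest located minimum, by 3.3 kcal/mol. Then, in electronic energy in the gas phase, the change from B3LYP-D3(BJ)/def2-SVP to ωB97X-D/def2-SVP//B3LYP-D3(BJ)/def2-SVP raises the barrier, counted from the reactant at its lowest located minimum, by 1.2 kcal/mol.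

Finally, where does the step lead? The step closes with a reaction energy of -11.0 kcal/mol at ωB97M-V/def2-TZVP//B3LYP-D3(BJ)/def2-SVP in the gas phase, in electronic energy, between the reactant and the product, each at its lowest located minimum. The blind forecast of -15.0 kcal/mol for the reaction energy in electronic energy between the reactant and the product, each at its lowest located minimum at ωB97M-V/def2-TZVP//B3LYP-D3(BJ)/def2-SVP in the gas phase turned out 4.0 kcal/mol too low. The path has a reaction energy of -11.6 kcal/mol at ωB97M-V/def2-TZVP//B3LYP-D3(BJ)/def2-SVP in the gas phase, in electronic energy, between the minima at the two ends of the path. It also carries a reaction energy of -8.8 kcal/mol at B3LYP-D3(BJ)/def2-SVP in the gas phase, in electronic energy, between the minima at the two ends of the path.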